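`CC(O)[CH:7]([OH:2])[N:1](C)[C:4](C)=[O:3]`

In this step C4-H7 and O3-H2 have to be made and C7-H7 and O2-H2 broken, but what does that look like in the molecule, and what barrier comes with it?

Let us start from the reaction as drawn: `CC(O)[CH:7]([OH:2])[N:1](C)[C:4](C)=[O:3]>>CC(O)[C:7](=[O:2])[N:1](C)[CH:4](C)[OH:3]`. This step is classed by the bonds that change in it: a carbon-hydrogen bond forms, a hydrogen-oxygen bond forms, a carbon-hydrogen bond breaks, a hydrogen-oxygen bond breaks, a carbon-oxygen single bond becomes a double bond and a carbon-oxygen double bond becomes a single bond; the other members are steps that start from one molecule, taken from two public data sets and computed anew, that share this pattern. The sorting looks at the changing bonds and at which of them share an atom, at nothing beyond in the molecule; the members hold up to 10 non-hydrogen atoms.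

Start with the reactant. C7 has four single bonds: to H7, to O2, which carries H2, to N1, and to a neighbouring carbon that bears a hydroxyl group and a methyl group. N1 is a tertiary amide nitrogen, and it carries a methyl group, C7 and C4. C4 is the carbonyl carbon of that amide, with a methyl group of its own and a double bond to O3.

Now the changes. H7 stands on C7 and must end on C4: C7-H7 breaks and C4-H7 forms. H2 stands on O2 and must end on O3: O2-H2 breaks and O3-H2 forms. C7-O2 rises to a double bond, and C4-O3 drops to a single bond. At the saddle point six of the seven named atoms form a ring: C7, H7, C4, O3, H2 and O2, with N1 outside it.

Reactant and product are isomers. The product has its carbonyl group at C7, with O2 as the amide oxygen. C4 now bears the former H7 and a hydroxyl group made of O3 and the former H2.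

The two barriers told here count from the minimum at the reactant end of the path; in this class one molecule passes through the saddle point; all at B3LYP-D3(BJ)/def2-SVP, geometries and harmonic frequencies too, as an ideal gas at 298.15 K and 1 atm. From electronic to Gibbs free energy a barrier adds three changes: zero-point energy, thermal enthalpy, and entropy times minus the temperature. A correction of -3.8 kcal/mol leads from this step's barrier of 62.3 kcal/mol in electronic energy to 58.5 kcal/mol in free energy. Four in five of 76 counted steps of the class show a correction from -4.3 kcal/mol to -2.5 kcal/mol, median -3.2 kcal/mol; this step's correction lies inside that range. A margin of 1.1 kcal/mol around the electronic barrier less 3.2 kcal/mol took in at least four in five of these steps: keep it for a further step. On this step the rule predicts 59.1 kcal/mol, the calculation finds 58.5 kcal/mol, 0.6 kcal/mol away, inside the margin.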